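The starting molecule is a propanamide whose central carbon carries a methyl group, a nitroso group and the primary amide carbonyl. The product is a nitrone, with the amide carbonyl now on a positively charged nitrogen that bears a negatively charged oxygen. The whole change is `C[CH:3]([N:1]=[O:5])[C:8](N)=O>>C/[CH:3]=[N+:1](\[O-:5])[C:8](N)=O`. As drawn, C8-N1 forms and C3-C8 breaks.

The three atoms of these two bonds make up the ring of the transition state, and the amide carbon passes across it from carbon to nitrogen.

Reactant end of the path, transition state, product end: in that order, the Wiberg orders (IAO basis, at B3LYP-D3(BJ)/def2-SVP) of the bonds that change: C8-N1 0.02, 0.31, 0.82; C3-C8 0.92, 0.34, 0.01; N1-O5 1.90, 1.45, 1.25; C3-N1 0.97, 1.32, 1.55.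

C3-C8 joins the carbon that bears the methyl group to the carbonyl carbon of the amide, and C8-N1 ties that same carbonyl carbon to the nitroso nitrogen. By the computed bond orders, among the bonds that form or break the one furthest along at the transition state is C3-C8, which breaks, at 64% of its change in bond order; the one least far along is C8-N1, which forms, at 36%.

In e, and once more in the order reactant end of the path, transition state, product end, the labelled atoms bear these IAO charges, at B3LYP-D3(BJ)/def2-SVP: O5 -0.24, -0.46, -0.53; N1 0.09, 0.05, 0.21; C8 0.42, 0.46, 0.48; C3 -0.09, -0.01, -0.05.

O5 is the oxygen of the nitroso group, drawn with a double bond to N1 in the starting molecule and with a formal negative charge in the nitrone. In the calculation, among the labelled atoms O5 has become more negative by 0.22 e on the way to the transition state, more than any other. O5 is bonded to N1 alone, which places it outside the ring, two bonds away from C3 and with no direct link to either end of C3-C8.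

For this passage of the amide group from C3 to N1 the calculation gives a barrier in electronic energy above the minimum at the reactant end of the path at ωB97M-V/def2-TZVP//B3LYP-D3(BJ)/def2-SVP in the gas phase that comes to 35.3 kcal/mol.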